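Look at the drawing before anything else, and read it group by group: `O(C(/[CH:6]=[CH:5]/c1ccccc1)=O)c1ccc2ccc(oc2c1)=O.[cH:7]1[cH:4][cH:1]o[cH:8]1>>o1c2c(ccc1=O)ccc(OC([C@H:6]1[C@H:1]3O[C@H:8]([CH:7]=[CH:4]3)[C@@H:5]1c1ccccc1)=O)c2`. What sits on the two alkene carbons of the substrate? C6 carries the ester group, C5 carries the phenyl ring, and a double bond joins them. And in the furan? C8 and C1 each sit next to the ring oxygen, while C7 and C4 lie between them.

Which bonds have to form? C5-C8 forms and C6-C1 forms. C6-C5 drops to a single bond. In the furan ring, C8-C7 and C4-C1 drop to single bonds, and C7-C4 rises to a double bond. In the product the ring oxygen bridges C8 and C1.

Read left to right, the step is a Diels-Alder reaction.

What would you make of this from the structures? The forecaster was given the drawings, the bonds that change, the method and the questions, but no number. The forecaster reasoned that the furan must give up its ring stabilisation. It reasoned that the alkene must lose its conjugation with the phenyl ring and the ester group. The forecaster judged that the aryl ester would activate the alkene only mildly. The forecaster argued that the ester would polarise the alkene and make C5 the electrophilic end. It expected C5-C8 to be the shorter forming bond at the transition state. It thought the phenyl group on C5 would shrink the difference between the two bonds. The origin of coordinates and energies is a neural network potential, OrbMol v2. The potential stands in for ωB97M-V/def2-TZVPD. A small network trained on similar steps at the potential's target DFT level corrected geometries and energies alike.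

Now turn to the saddle point: how far apart are the reacting carbons? The computed structure shows lengths of 2.06 Å for C5-C8 and 2.13 Å for C6-C1 at the transition state. Beside those sit C5-C8 measuring 1.56 Å at the product end of the path and C6-C1 measuring 1.56 Å at the end of the path. Take the bond to C8: the blind forecast of 2.10 Å for C5-C8 in the transition state is 0.04 Å longer than the calculated value. The forecast of 2.28 Å for C6-C1 is 0.15 Å longer than the calculated value.

How far has each bond changed at the transition state? GFN2-xTB provided both the charges and the Wiberg bond orders. The new bonds show a bond order of 0.40 for C5-C8 in the transition structure and a bond order of 0.35 for C6-C1. The old alkene bond shows a bond order of 1.37 for C6-C5. Around the furan carbons you find a bond order of 1.28 for C8-C7, a bond order of 1.57 for C7-C4 and a bond order of 1.30 for C4-C1. Which way does charge move between the partners? The furan has given up electron density at the saddle point, and the substrate has taken up electron density at the saddle point.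

How high is the climb? Values are gas-phase electronic energy, measured from the complex of both partners. The calculation returns a barrier that comes to 26.7 kcal/mol. The blind forecast of 27.0 kcal/mol for the barrier lies 0.3 kcal/mol over the calculated value. Only one starting conformer and arrangement of the partners was followed.

And where does the step finish? For the step as a whole you have a reaction energy of -2.4 kcal/mol from the first minimum to the last. The carbonyl group on the alkene lies away from the diene (exo), and the other approach is not told here.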